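Student: In `CC[C:4](C)=[N+:3]=[N-:6].NC(=O)[CH:9]=[CH2:7]>>CC[C@@:4]1(C)[N:3]=[N:6][C@H:9](C(N)=O)[CH2:7]1`, which bonds change between the labelled atoms, and what barrier does the step have?

Tutor: Look at the groups on the reacting atoms. C4 is the carbon end of the diazo unit in `CC[C:4](C)=[N+:3]=[N-:6]`, and it carries a methyl group, an ethyl group and no hydrogen. Next to it stands N3 with the formal positive charge, and at the end of the chain stands N6 with the formal negative charge. The other molecule, `NC(=O)[CH:9]=[CH2:7]`, is acrylamide. Its C9 carries one hydrogen and the primary amide group, whose carbonyl carbon is bonded directly to C9. Its C7 is the methylene end, with two hydrogens and a double bond to C9.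

The step drawn here, read from left to right, is a 1,3-dipolar cycloaddition of a diazo compound to an alkene.

Three atoms of the diazo compound and two of the alkene take part. Two bonds form: C4-C7 joins the diazo carbon to the methylene end, and N6-C9 joins the terminal nitrogen to the carbon that bears the amide group. C4-N3 drops to a single bond, and C7-C9 drops to a single bond. The methyl, ethyl and amide groups keep their own bonds as drawn.

The product `CC[C@@:4]1(C)[N:3]=[N:6][C@H:9](C(N)=O)[CH2:7]1` carries no formal charges and holds a new ring of five atoms, C4, N3, N6, C9 and C7, with a nitrogen-nitrogen double bond in it. C4 now bears the methyl group, the ethyl group, N3 and C7. C9 now bears a hydrogen, the amide group, N6 and C7. Each of the two is drawn as a stereocentre with a defined configuration.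

On geometries from B3LYP-D3(BJ)/def2-SVP throughout: electronic energies in the gas phase, with barriers from the complex of the two partners. From the separated molecules this step's barrier at B3LYP-D3(BJ)/def2-SVP reads 0.5 kcal/mol; they first bind to a complex 8.2 kcal/mol below them, and from that complex the barriers here are counted. The depth of the complex is no sharp number here: in a double-zeta basis close partners borrow each other's basis functions, and that lowers both the complex and the transition state by a few kcal/mol against the separated molecules. This step's barrier reads 8.7 kcal/mol at B3LYP-D3(BJ)/def2-SVP and 9.2 kcal/mol at B3LYP-D3(BJ)/def2-TZVP, a move by +0.5 kcal/mol. Of its class 674 steps are computed alike: for them that move has a median of +1.0 kcal/mol, and eight of ten lie between +0.4 kcal/mol and +1.7 kcal/mol: this step lies inside that span. A next step of this class computed alike: its barrier at B3LYP-D3(BJ)/def2-SVP plus the class's median, give or take 0.7 kcal/mol, is what to expect at B3LYP-D3(BJ)/def2-TZVP: it held in eight of ten or more of these steps. On this step itself 8.7 kcal/mol with the median added gives 9.7 kcal/mol, 0.5 kcal/mol from the 9.2 kcal/mol at B3LYP-D3(BJ)/def2-TZVP: within that allowance; taken as it is, the barrier at B3LYP-D3(BJ)/def2-SVP misses that at B3LYP-D3(BJ)/def2-TZVP by 0.5 kcal/mol; this step is one of the 674 steps counted.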